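`C/[N+:1]([CH2-:6])=[CH:2]\[C:4](C)=O.c1cncc([C:5]#[CH:3])c1>>C[N:1]1[CH2:6][CH:3]=[C:5](c2cccnc2)[C@@H:2]1[C:4](C)=O`

`C/[N+:1]([CH2-:6])=[CH:2]\[C:4](C)=O.CO[C:5]#[CH:3]>>CO[C:5]1=[CH:3][CH2:6][N:1](C)[C@@H:2]1[C:4](C)=O`

The pair shown is made of two reactions of a single class: from left to right as drawn, a 1,3-dipolar cycloaddition of an azomethine ylide to an alkyne each time.

The 3-pyridyl member and the methoxy member start from the same azomethine ylide: C6 is a methylene end with a formal minus charge, N1 carries a methyl group and a formal plus charge, and C2 carries an acetyl group through C4. Beside it on the left-hand side stands a terminal alkyne, with the triple bond C5-C3 and a hydrogen on C3. On the right-hand side of each reaction stands one neutral molecule, with a five-membered ring of N1, C6, C3, C5 and C2. Two bonds form to close that ring, C2-C5 and C6-C3, and none breaks. C5-C3 is a double bond on the right-hand side. N1 and C2 are joined by a double bond on the left-hand side and by a single bond on the right-hand side, and the formal charges on N1 and C6 are gone.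

The one group that changes is the group on C5. In the 3-pyridyl member it is a pyridine ring joined through a ring carbon, with one carbon between that ring carbon and the ring nitrogen. In the methoxy member it is a methoxy group joined through its oxygen. On each side of both reactions the group stands directly on C5, an atom whose bonds change: on the left-hand side on the alkyne carbon without hydrogen, on the right-hand side on the ring carbon bonded to C2.

Gas phase and electronic energy are common to the four reaction energies; lower means more negative or less positive, and a lower member is named only where the two differ by more than 1.0 kcal/mol; both reaction energies are defined alike: the difference between the separate, relaxed molecules of the two sides, with the left-hand side subtracted; the four numbers rest on the structures optimised at B3LYP-D3(BJ)/def2-SVP.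

At B3LYP-D3(BJ)/def2-SVP the 3-pyridyl member shows a reaction energy of -72.4 kcal/mol, the methoxy member one of -79.4 kcal/mol; the difference comes to 7.0 kcal/mol, and the lower value belongs to the methoxy member.

The reaction energies at ωB97M-V/def2-TZVP are -76.2 kcal/mol (the 3-pyridyl member) and -83.6 kcal/mol (the methoxy member), so that the methoxy member lies 7.4 kcal/mol lower.

Subtracting the 3-pyridyl member's reaction energy from the methoxy member's gives the energy of a formal exchange: the methoxy member's reaction forwards, the 3-pyridyl member's backwards.

As the level changes, the 3-pyridyl member's reaction energy shifts by -3.8 kcal/mol, the methoxy member's by -4.2 kcal/mol; the difference reads -7.0 kcal/mol at B3LYP-D3(BJ)/def2-SVP and -7.4 kcal/mol at ωB97M-V/def2-TZVP and so changes by 0.4 kcal/mol.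

From 374 reactions of this class 545 pairs were formed and counted: by size, reaction energies shift by 3.6 kcal/mol in the median and differences change by 0.8 kcal/mol; eight in ten differences change by no more than 1.9 kcal/mol; a lower member is named at B3LYP-D3(BJ)/def2-SVP in 468 pairs; at ωB97M-V/def2-TZVP that member stays lower in 447, gives way in none, and the call is too close in 21; that count includes this pair.

For one more pair from the class, the difference at B3LYP-D3(BJ)/def2-SVP serves as the estimate at ωB97M-V/def2-TZVP, to within 1.9 kcal/mol eight times out of ten; of the 468 ranked pairs the ranking survives in 447; single reaction energies are shifted at least twice as much, 3.6 kcal/mol against 0.8 kcal/mol in the median; what is measured is the change of level, not the error of either level.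

This pair: a change of 0.4 kcal/mol in the difference, within the 1.9 kcal/mol that covers eight pairs in ten; at B3LYP-D3(BJ)/def2-SVP as at ωB97M-V/def2-TZVP, the lower reaction energy belongs to the methoxy member.

How often such an estimate holds was counted on some computed cases of the class; for further cases it may hold less often.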